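Let us put the step on the board: `COc1ccccc1[C:7]#[N+:1][CH-:4][C:2](C)=[CH2:9]>>COc1ccccc1[C:7]1=[N:1][CH:4]=[C:2](C)[CH2:9]1`

The step drawn here, read from left to right, is a 1,5-electrocyclisation of a C-vinyl nitrile ylide.

We start with what sits on the reacting atoms. C7 carries a benzene ring, and that ring bears a methoxy group on the carbon next to the one joined to C7. C7 is tied by a triple bond to N1, which holds a formal positive charge. N1 is joined to C4, a carbon with one hydrogen and a formal negative charge. C4 is joined to C2, and C2 carries a methyl group and a double bond to C9, a methylene end. The chain of reacting atoms runs C7, N1, C4, C2, C9, with a carbon at each of its ends.

Now the right-hand side. One new bond is drawn, C7-C9. The product as drawn holds a five-membered ring. Its members are C7, N1, C4, C2 and C9. The methyl group stays on C2, the methoxy-bearing benzene ring stays on C7, and C9 keeps its two hydrogens. The drawing also moves the multiple bonds: C7-N1 is triple on the left and double on the right, C2-C9 drops to a single bond, and C4-C2 rises to a double bond. The formal charges of the left-hand side are gone on the right.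

Energies and bond orders will carry us along the path, so we fix how they are counted. Energies are given in electronic energy at B3LYP-D3(BJ)/def2-SVP in the gas phase, unless something else is named, and a barrier is counted from the minimum at the reactant end of the path. Bond orders are Wiberg bond orders in the IAO basis.

On the way up we watch C7-C9. 24% into the stretch of the path in which the bonds change, the electronic energy at B3LYP-D3(BJ)/def2-SVP in the gas phase stands at 13.1 kcal/mol above the minimum at the reactant end of the path; C7-C9 is 2.51 Å long (bond order 0.25).

Where does the transition state lie? The transition state comes at 31% of the stretch of the path in which the bonds change.

How high is the climb? For this path the calculation finds a barrier in electronic energy above the minimum at the reactant end of the path at B3LYP-D3(BJ)/def2-SVP in the gas phase that comes to 13.3 kcal/mol. Beside it stands a barrier in electronic energy above the minimum at the reactant end of the path at ωB97M-V/def2-TZVP//B3LYP-D3(BJ)/def2-SVP in the gas phase that comes to 11.2 kcal/mol.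

How far has the bond change come at the transition state? Judged by how far the bond change has come at the transition state, 25% (under 40% early, over 60% late), the transition state is early; the per cent of the stretch says where it lies on the way, which is another measure. The path runs in one stage.

Then we look again at C7-C9. 96% into the stretch of the path in which the bonds change, the electronic energy at B3LYP-D3(BJ)/def2-SVP in the gas phase stands at 25.3 kcal/mol below the minimum at the reactant end of the path; C7-C9 is 1.68 Å long (bond order 0.95).

The point at 96% of that stretch is not the path's end: its energy stands 17.8 kcal/mol above the minimum at the product end of the path. The step has a -43.1 kcal/mol reaction energy in electronic energy between the minima at the two ends of the path at B3LYP-D3(BJ)/def2-SVP in the gas phase. With the geometries unchanged, a better level, ωB97M-V/def2-TZVP, gives this step a reaction energy of -50.3 kcal/mol.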